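The forecaster saw two drawn molecules, the product, the bonds that change, and the method to be used. It saw no energy, no distance and no bond order from the calculation.

What do the structures say by themselves? To name the two molecules, partner A is `Cl[c:3]1[cH:5][cH:7][cH:8]o1`, which bears C3, C5, C7 and C8, and partner B is `[CH2:2]=[C:1](F)C(=O)OC`, which bears C1 and C2. Partner A is a five-membered ring with one oxygen, and its chlorine stands on C3. Partner B carries fluorine and the methyl ester group on C1, while C2 is a plain methylene end. In the product `COC(=O)[C@:1]1(F)[CH2:2][C@H:8]2[CH:7]=[CH:5][C@:3]1(Cl)O2` the bonds C3-C1 and C8-C2 are new bonds, so a ring closes across the oxygen-bearing ring. C3-C5 and C7-C8 each drop to a single bond. C5-C7 rises to a double bond, and C1-C2 drops to a single bond. The reacting atoms form a ring of six at the saddle point, in the exo arrangement, with the ester carbonyl group s-cis to the C1-C2 double bond.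

How high would the climb be? The forecaster reasoned that partner A must give up the special stabilization of its ring on the way up. It expected that cost to keep the barrier in a middling range. The forecaster thought that the ester group on C1 would pull down the empty orbital of partner B, and that this would help.

How would the two new bonds share the work? The forecaster argued that the chlorine would feed electron density toward C8, and that the ester group would leave C2 as the carbon of partner B most in want of electrons. It expected the better orbital match between C8 and C2, so that this contact should be the shorter one. C3 and C1 both carry substituents, and the forecaster thought that this and a weaker orbital match would keep C3-C1 long. Overall, the forecaster pictured a saddle point that would be neither near the reactants nor near the product.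

Now to the computed geometry. The optimised saddle point has a C3-C1 distance of 2.42 Å at the transition state. The forecast of 2.50 Å for C3-C1 came out 0.08 Å too long, which counts as a hit. The other contact appears as a C8-C2 distance of 1.93 Å. On this distance, the forecast of 2.10 Å for C8-C2 came out 0.17 Å too long. At the end of the path the two bonds settle to a C3-C1 distance of 1.59 Å at the product end of the path and a C8-C2 distance of 1.56 Å.

Which motion carries the system over the top? The saddle point has a single imaginary frequency of 503i cm-1, and within that mode C8-C2 makes up 75% of the stretching of the two forming bonds in the imaginary mode.

How far along are the bonds? A word on definitions: charges are IAO charges and bond orders are Wiberg bond orders in the IAO basis, at B3LYP-D3(BJ)/def2-SVP. By that measure C3-C1 has made 28% of its change in bond order at the transition state, and C8-C2 has made 56% of its change in bond order. On average the two forming bonds stand at 42% of their change in bond order. As for where the saddle point lies, the blind forecast that the transition state would be central holds: the saddle point is central.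

Where do the electrons go? The frontier orbitals come in here: the gap from the HOMO of partner B to the LUMO of partner A at B3LYP-D3(BJ)/def2-SVP, 7.6 eV, is larger than the gap from the HOMO of partner A to the LUMO of partner B at B3LYP-D3(BJ)/def2-SVP, 4.8 eV. In the saddle-point structure partner A has given up 0.14 e of charge at the transition state.

What does the product side offer? For all that comes next, energies are given in electronic energy at ωB97M-V/def2-TZVP//B3LYP-D3(BJ)/def2-SVP in the gas phase, unless something else is named, and a barrier is counted from the separated molecules. The cycloadduct lies at a reaction energy of -15.9 kcal/mol in electronic energy between the separate, relaxed molecules of the two sides at ωB97M-V/def2-TZVP//B3LYP-D3(BJ)/def2-SVP in the gas phase.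

How high is the climb? Other functionals on the same structures yield a 19.0 kcal/mol barrier in electronic energy above the separated molecules at B3LYP-D3(BJ)/def2-TZVP//B3LYP-D3(BJ)/def2-SVP in the gas phase, and also a 22.4 kcal/mol barrier in electronic energy above the separated molecules at ωB97X-D/def2-TZVP//B3LYP-D3(BJ)/def2-SVP in the gas phase. The reference method arrives at a 19.6 kcal/mol barrier in electronic energy above the separated molecules at ωB97M-V/def2-TZVP//B3LYP-D3(BJ)/def2-SVP in the gas phase. The blind forecast of 18.5 kcal/mol for the barrier in electronic energy above the separated molecules at ωB97M-V/def2-TZVP//B3LYP-D3(BJ)/def2-SVP in the gas phase came out 1.1 kcal/mol too low, which counts as a hit.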